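The forecaster had before it the two drawn structures, the list of bonds that change, and the level and medium of the calculation; it had no geometry of the saddle point and no energy. The reaction is `[H]/N=[CH:1]\[C:7](C)(C)/[C:4](C)=[N:3]/C>>[H]/N=[CH:1]\[N:3](C)[C:4](C)=[C:7](C)C`. In the reactant `[H]/N=[CH:1]\[C:7](C)(C)/[C:4](C)=[N:3]/C`, C1 is the carbon of a formimidoyl group and is bonded to C7, a quaternary carbon that bears two methyl groups. C7 is in turn bonded to C4, and C4 is doubly bonded to N3, which carries a methyl group. In the product `[H]/N=[CH:1]\[N:3](C)[C:4](C)=[C:7](C)C`, C1 is bonded to N3. Between the two drawings C7-C1 breaks and N3-C1 forms, N3-C4 drops to a single bond, and C4-C7 rises to a double bond. The reacting atoms C1, C7, C4 and N3 make up a ring of four atoms at the transition state.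

The forecaster reasoned that a carbon group shifting over a unit of three atoms is intrinsically costly, because the migrating carbon could not overlap well with both termini in so small a ring. It thought that part of this cost would be offset by the trigonal character of C1 and by the lone pair on N3, which was expected to help pull the migrating carbon over. The forecaster argued that the product should be favoured by new conjugation between the two nitrogens through C1 and by conjugation of N3 with the new double bond. The forecaster concluded that the barrier would be high, though moderated by these effects. On the position of the transition state, the forecaster judged that a shift over four centres would require both bonds to be partly changed, so it expected a central transition state. It expected the breaking bond to C7 to be stretched more than the forming bond to N3 would be compressed.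

The geometry comes before the energies. The calculation gives lengths of 1.90 Å for C7-C1 and 1.56 Å for N3-C1 at the transition state. To read these distances as degrees of bonding a convention is needed: charges are IAO charges and bond orders are Wiberg bond orders in the IAO basis, at B3LYP-D3(BJ)/def2-SVP on the data set's geometries. The saddle point then shows a C7-C1 bond order of 0.54 at the transition state and an N3-C1 bond order of 0.78. For the two bonds within the three-atom unit the calculation gives an N3-C4 bond order of 1.57 and a C4-C7 bond order of 1.13. On how far each of the two bonds to C1 has changed: C7-C1 has made 45% of its change in bond order, and N3-C1 has made 68% of its change in bond order. N3-C1 is further along than C7-C1 at the transition state. By this measure, the forecaster's guess that the breaking bond would be stretched more than the forming bond would be compressed does not hold. On average the two forming and breaking bonds stand at 56% of their change in bond order at the transition state. The charges on three ring atoms are also available: the calculation gives a charge of 0.10 e on C1, a charge of -0.09 e on N3 and a charge of -0.08 e on C7.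

For the energies a convention applies as well: what follows is electronic energy at B3LYP-D3/TZVP in the gas phase wherever nothing else is named, with each barrier counted from the reactant as the data set optimised it on its own. Bond orders and charges are ours, at B3LYP-D3(BJ)/def2-SVP on the geometries of the RGD1 data set; the energies are that set's own, at B3LYP-D3/TZVP; the set assigned the saddle point to this reaction with a trained classifier, and it reports no path followed from it at a DFT level. The data set lists this step in the opposite direction: the side told here as the reactant is the one that it lists as the product, and the barrier told here is counted from the data set's own energies of the saddle point and of that side. For the step as told here the calculation gives a barrier in electronic energy at B3LYP-D3/TZVP in the gas phase (above the reactant as the data set optimised it on its own) that comes to 48.9 kcal/mol. Between the two sides it gives a reaction energy in electronic energy at B3LYP-D3/TZVP in the gas phase (between the molecules of the two sides, each as the data set optimised it on its own) that comes to -5.0 kcal/mol. For the back reaction it gives a reverse barrier of 53.8 kcal/mol in electronic energy at B3LYP-D3/TZVP in the gas phase (above the product as the data set optimised it on its own).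

The verdicts can now be set down item by item. On the barrier: the blind forecast of 42.0 kcal/mol for the barrier in electronic energy at B3LYP-D3/TZVP in the gas phase (above the reactant as the data set optimised it on its own) lies 6.9 kcal/mol under the calculated value. On the position of the transition state: the blind forecast that the transition state would be central holds: this is a central transition state. On the breaking bond: the blind forecast of 2.15 Å for C7-C1 at the transition state is 0.25 Å longer than the calculated value. On the forming bond: the forecast of 2.00 Å for N3-C1 is 0.44 Å longer than the calculated value.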